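I start where the forecaster started, with nothing but the drawing of `C=[CH:7][NH:5][C:1](=C)[O:2]O`. The forecaster thought of a shift of the hydroperoxy group from one carbon to another. I can read the frame of it off the structures myself. O2 sits on C1. N5 joins C1 to the vinyl carbon C7. In the products `C=[CH:7][O:2]O` and `C=[C:1]=[NH:5]`, O2 sits on C7 and the nitrogen stays with C1. So C7-O2 forms, N5-C7 breaks, C1-O2 breaks. The reacting atoms C1, N5, C7 and O2 form a ring of four atoms at the saddle point.

Now the forecaster's reasoning, step by step. It reasoned that a shift through four centres should be costly. The forecaster pictured the oxygen having to bridge two carbons kept apart by the nitrogen, and it expected poor overlap there. It thought the oxygen that carries a further oxygen would leave C1 easily, and that the nitrogen lone pair would push toward C1. The forecaster judged the two products to be no better stabilised than the conjugated reactant, so it expected an energy cost for the step and a costly climb. On geometry, the forecaster argued that the vinylic carbon C7 would be a poor electrophile. It expected the bond from nitrogen to C7 to be stretched past its midpoint, and it expected the new bond from oxygen to C7 to be still long. The overall position of the saddle point was guessed as central.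

That is the forecast. I turn to the calculation, geometry to begin with. I check that this is a true saddle point: the optimised structure has a single imaginary frequency of 585i cm-1. I take the new bond. The saddle point shows C7-O2 at 1.63 Å at the transition state. For reference, the calculation has C7-O2 at 1.37 Å at the product end of the path. On this distance, the blind forecast of 1.95 Å for C7-O2 at the transition state was 0.32 Å too long.

I move to the bond from nitrogen to the vinyl carbon. It starts with N5-C7 at 1.39 Å at the reactant end of the path. In the four-membered ring I find N5-C7 at 1.95 Å at the transition state. The forecast of 1.85 Å for N5-C7 was 0.10 Å too short, which counts as a hit.

The third bond got no guess, but I want it for the picture. The calculation has C1-O2 at 1.38 Å at the reactant end of the path and then C1-O2 at 1.56 Å at the transition state.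

How far along is each bond? I need a convention: bond orders are Wiberg bond orders in the IAO basis and charges are IAO charges, at B3LYP-D3(BJ)/def2-SVP. By that count, C7-O2 has covered 60% of the way to its product bond order at the transition state, and N5-C7 has covered 61% of the way to its product bond order. For the bond from C1 to oxygen, C1-O2 has covered 34% of the way to its product bond order. The bond between nitrogen and C1 carries an N5-C1 bond order of 1.35. Then the overall measure: on average the three forming and breaking bonds stand at 52% of their change in bond order. Where the saddle point lies: the blind forecast that the transition state would be central holds: the transition state is central.

Only the energy is left. The convention comes in here: unless something else is named, an energy here is an electronic energy at ωB97M-V/def2-TZVP on geometries from B3LYP-D3(BJ)/def2-SVP in the gas phase, and a barrier is counted from the minimum at the reactant end of the path. The two ends of the path are separated by a 24.2 kcal/mol reaction energy in electronic energy between the minima at the two ends of the path at ωB97M-V/def2-TZVP//B3LYP-D3(BJ)/def2-SVP in the gas phase. For the height I look at a second functional, which yields an 87.0 kcal/mol barrier in electronic energy above the minimum at the reactant end of the path at M06-2X/def2-TZVP//B3LYP-D3(BJ)/def2-SVP in the gas phase. The value to judge against is an 84.2 kcal/mol barrier in electronic energy above the minimum at the reactant end of the path at ωB97M-V/def2-TZVP//B3LYP-D3(BJ)/def2-SVP in the gas phase. Against that height, the blind forecast of 42.0 kcal/mol for the barrier in electronic energy above the minimum at the reactant end of the path at ωB97M-V/def2-TZVP//B3LYP-D3(BJ)/def2-SVP in the gas phase was 42.2 kcal/mol too low.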